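`Fc1ccccc1[C:4]#[N+:3][O-:2].C1CC1[C:9]#[CH:5]`

Which bonds between C4, C5, O2 and C9 have to be made, and which broken, in `Fc1ccccc1[C:4]#[N+:3][O-:2].C1CC1[C:9]#[CH:5]>>Fc1ccccc1-[c:4]1[n:3][o:2][c:9](C2CC2)[cH:5]1`? As drawn, from left to right, this step is a 1,3-dipolar cycloaddition of a nitrile oxide to an alkyne.

Two bonds form, C4-C5 and O2-C9, and none of the drawn bonds breaks. Each new bond runs from one end of the chain C4, N3, O2 to one carbon of the alkyne.

What supplies that chain of three atoms? It belongs to `[O-:2][N+:3]#[C:4]c1ccccc1F`. There C4 is joined to N3 by a triple bond, and N3, with a formal positive charge, is joined by a single bond to O2, which has a formal negative charge. C4 also bears a benzene ring, and a fluorine sits on the ring carbon next to the one attached to C4.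

What does the other molecule bring to the new bonds? It is `[CH:5]#[C:9]C1CC1`, a terminal alkyne with the triple bond C5-C9. C5 is the end carbon and carries one hydrogen, while C9 carries a cyclopropyl group, a ring of three carbons.

What is drawn on the right? The product `Fc1ccccc1-[c:4]1[cH:5][c:9](C2CC2)[o:2][n:3]1` is an isoxazole, a five-membered ring of C4, N3, O2, C9 and C5. Neither N3 nor O2 carries a formal charge there. C4-N3 and C5-C9 are bonds of this ring, and C9, with its cyclopropyl group, stands next to O2.

The structures are the gas-phase ones throughout, and a solvent model is laid on them in single-point calculations; every barrier here is an electronic energy at B3LYP-D3(BJ)/def2-SVP; every barrier is taken from the separated molecules. For this step the calculation gives a barrier of 10.8 kcal/mol in the gas phase and of 11.7 kcal/mol in a conductor-like polarizable continuum model of toluene; that makes a shift of +0.9 kcal/mol. With 285 steps of this class counted, the barrier shifts by a median of +1.1 kcal/mol, in eight of ten steps by +0.6 kcal/mol to +1.6 kcal/mol; this step is one of the counted; it lies within that span. When a further step of the class is taken up, the estimate of the barrier in the conductor-like model of toluene is the value in the gas phase plus 1.1 kcal/mol, the margin being 0.5 kcal/mol, the farthest that the span runs from its median; the margin is as wide as the shift scatters in the class and says nothing of a model's accuracy. Worked through for this step, 10.8 kcal/mol plus 1.1 kcal/mol equals 11.9 kcal/mol, while the conductor-like model of toluene gives 11.7 kcal/mol; the gap, 0.2 kcal/mol, lies inside the margin; the barrier in the gas phase, left as it is, lies 0.9 kcal/mol from the value computed in the conductor-like model of toluene.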